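`CC(=O)/[CH:5]=[CH:8]/[CH:9]=[CH2:1].N#Cc1cccc([CH:4]=[O:3])c1`

Six atoms make up the ring in which the bonds change: C5, C8, C9, C1, O3 and C4. I write them down in the acetyl reaction: `CC(=O)/[CH:5]=[CH:8]/[CH:9]=[CH2:1].N#Cc1cccc([CH:4]=[O:3])c1>>CC(=O)[C@@H:5]1[CH:8]=[CH:9][CH2:1][O:3][C@@H:4]1c1cccc(C#N)c1`. The diene is `[CH2:1]=[CH:9]/[CH:8]=[CH:5]/C(C)=O` and the aldehyde is `N#Cc1cccc([CH:4]=[O:3])c1`. I read the bonds off the drawing. C5-C4 forms, joining one diene end to the aldehyde carbon. C1-O3 forms, joining the other diene end to the aldehyde oxygen. C4-O3 drops to a single bond. C5-C8 and C9-C1 drop to single bonds, and C8-C9 rises to a double bond. That closes a ring with an oxygen in it.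

Now the partner for comparison. I take away the acetyl group and put a hydrogen on C5. The diene becomes `[CH2:5]=[CH:8][CH:9]=[CH2:1]`, and the aldehyde stays as it is. That is the one change. The group stands directly on C5, an atom that gains a bond. C1 is a methylene end in both members.

I have questions. What happens to the barrier? Does the bond at C5 change its length at the transition state? What about the bond at C1? Do the two bonds change evenly?

Barrier first. I count this way: energies are given in electronic energy at ωB97M-V/def2-TZVP//B3LYP-D3(BJ)/def2-SVP in the gas phase and a barrier is counted from the separated molecules, unless something else is named. In the calculation, going from the hydrogen member to the acetyl member lowers the barrier in electronic energy above the separated molecules at ωB97M-V/def2-TZVP//B3LYP-D3(BJ)/def2-SVP in the gas phase by 2.0 kcal/mol, from 24.3 kcal/mol to 22.3 kcal/mol.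

Now I look at each saddle point. The transition state of the hydrogen member is endo. That of the acetyl member is endo and s-cis. The group sits on C5. I start with C5-C4. In the optimised structures, C5-C4 at the transition state of the hydrogen member, 2.09 Å, is shorter than that bond at the transition state of the acetyl member, 2.21 Å. I move on to C1-O3, at the other diene end. Computed, C1-O3 at the transition state of the hydrogen member, 1.97 Å, is longer than that bond at the transition state of the acetyl member, 1.84 Å.

I need bond orders now: the bond orders are of Wiberg's kind, in the IAO basis, at B3LYP-D3(BJ)/def2-SVP. How far have the two new bonds come? The calculation finds that the mean share of their change in bond order that the two forming bonds have made at the transition state of the hydrogen member, 43%, and that at the transition state of the acetyl member, 45%, are about the same. Within the hydrogen member, C5-C4 and C1-O3 are about equally far along at the transition state of the hydrogen member. How evenly do they change? Here the synchronicity at the transition state of the hydrogen member, 0.96, is larger than that at the transition state of the acetyl member, 0.85. Along the path, the transition state is central in both members.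

Where does the step end? On the product side, the reaction energy in electronic energy between the separate, relaxed molecules of the two sides at ωB97M-V/def2-TZVP//B3LYP-D3(BJ)/def2-SVP in the gas phase for the acetyl member, -22.4 kcal/mol, is higher than that for the hydrogen member, -25.6 kcal/mol. I set a second pair of barrier values beside the first: the barrier in electronic energy above the separated molecules at B3LYP-D3(BJ)/def2-SVP in the gas phase for the acetyl member, 16.8 kcal/mol, is lower than that for the hydrogen member, 19.2 kcal/mol.

Does the barrier go along with the C1-O3 distance at the transition state in this pair?

In this pair the lower barrier in electronic energy above the separated molecules at ωB97M-V/def2-TZVP//B3LYP-D3(BJ)/def2-SVP in the gas phase goes with the shorter C1-O3 distance at the transition state.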